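Exam question: trace the conversion of the anion `C[C:8](C)([C:5](=[O:6])[N-:1][Cl:9])c1cc(F)cc(F)c1` into `CC(C)(N=C=O)c1cc(F)cc(F)c1` and `[Cl-]` along its computed path, bond by bond.

Answer. At the reactant end the anion carries its formal negative charge on N1, and with labels the reaction reads `C[C:8](C)(c1cc(F)cc(F)c1)[C:5](=[O:6])[N-:1][Cl:9]>>C[C:8](C)(c1cc(F)cc(F)c1)[N:1]=[C:5]=[O:6].[Cl-:9]`. N1 carries Cl9 and is bonded to the carbonyl carbon C5, which holds O6 as a double-bonded oxygen. C5 is bonded to C8, a quaternary carbon that bears two methyl groups and a benzene ring with two fluorine atoms on it. On the product side C8 is bonded to N1, N1 to C5, and C5 to O6, while Cl9 stands alone as a chloride ion. The negative charge is on that ion, and the organic product is neutral as drawn.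

As drawn, from left to right, this step is a Hofmann rearrangement of an N-haloamide anion to an isocyanate and a halide ion.

Reading the two sides against each other, one bond forms and two break. C8-N1 forms. C8-C5 breaks, and N1-Cl9 breaks. C5-N1 rises to a double bond. C5-O6 is drawn double on both sides. So C8 changes its neighbour: its partner is C5 on the left of the arrow and N1 on the right. The two methyl groups and the ring stay on C8 throughout, and the bonds to them look the same on both sides. The fluorine atoms stay on the ring.

The terms of the account come next. What follows is electronic energy at B3LYP-D3(BJ)/ma-def2-SVP (with p functions on hydrogen) in a conductor-like polarizable continuum model of water, with each barrier counted from the minimum at the reactant end of the path, wherever nothing else is named; the geometries were optimised in that medium too. Bond orders are Wiberg bond orders in the IAO basis.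

The atoms to look at are C8, C5, N1 and Cl9: 1% into the stretch of the path in which the bonds change, the electronic energy at B3LYP-D3(BJ)/ma-def2-SVP (with p functions on hydrogen) in a conductor-like polarizable continuum model of water stands at 4.7 kcal/mol above the minimum at the reactant end of the path; C8-N1 is 2.40 Å long (bond order 0.03), C8-C5 is 1.62 Å long (0.83), N1-Cl9 is 1.97 Å long (0.84).

Where does the transition state lie? The transition state comes at 29% of the stretch of the path in which the bonds change.

How high is the barrier there? The calculation finds a 14.2 kcal/mol barrier in electronic energy above the minimum at the reactant end of the path at B3LYP-D3(BJ)/ma-def2-SVP (with p functions on hydrogen) in a conductor-like polarizable continuum model of water. Beside it stands a 23.0 kcal/mol barrier in electronic energy above the minimum at the reactant end of the path at ωB97M-V/def2-TZVP//B3LYP-D3(BJ)/ma-def2-SVP (with p functions on hydrogen) in a conductor-like polarizable continuum model of water.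

How far have the three drawn bonds got at the transition state? At the transition state the three forming and breaking bonds stand, on average, at 42% of their change in bond order; under 40% counts as early and over 60% as late, so it is central; the per cent of the stretch measures something else, the place on the way.

Do C8-N1 and N1-Cl9 change together, or does one of the two come first? Along the path C8-N1 lags behind N1-Cl9.

At which points of the path does each of the three drawn bonds reach the middle of its change? N1-Cl9 is half changed at 25% of the stretch of the path in which the bonds change, C8-C5 is half changed at 31% of that stretch, and C8-N1 is half changed at 58% of that stretch. Along the path the bonds change in one stage.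

Now the atoms to look at are N1 and its neighbours C8 and Cl9, with C5 beside them. 51% into the stretch of the path in which the bonds change, the electronic energy at B3LYP-D3(BJ)/ma-def2-SVP (with p functions on hydrogen) in a conductor-like polarizable continuum model of water stands at 2.5 kcal/mol above the minimum at the reactant end of the path; C8-N1 is 2.08 Å long (bond order 0.42), C8-C5 is 2.13 Å long (0.17), N1-Cl9 is 2.67 Å long (0.05).

The point at 51% of that stretch is not the path's end: its energy stands 51.1 kcal/mol above the minimum at the product end of the path. The calculation gives a reaction energy of -48.6 kcal/mol in electronic energy between the minima at the two ends of the path at B3LYP-D3(BJ)/ma-def2-SVP (with p functions on hydrogen) in a conductor-like polarizable continuum model of water. On the same geometries the more reliable ωB97M-V/def2-TZVP gives this step a reaction energy of -41.0 kcal/mol.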